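`C[C:4](C)=[N+:8]=[N-:3].C/[CH:6]=[CH:2]/C>>C[C:4]1(C)[N:8]=[N:3][C@H:2](C)[C@H:6]1C`

`C[C:4](C)=[N+:8]=[N-:3].C/[CH:6]=[CH:2]/[N+](=O)[O-]>>C[C:4]1(C)[N:8]=[N:3][C@@H:2]([N+](=O)[O-])[C@@H:6]1C`

One class holds both reactions shown: taken from left to right as drawn, either one is a 1,3-dipolar cycloaddition of a diazo compound to an alkene.

The single change between the two reactions is the group on C2: a methyl group in the methyl member, a nitro group in the nitro member. On the left-hand side of each stand two separate molecules. One is the diazo compound, whose carbon C4 bears two methyl groups and is joined to N8 and through it to the terminal N3; N8 carries a formal positive charge and N3 a formal negative one. The other is an alkene with the double bond C6-C2. On the right-hand side stands one molecule, with a ring of five atoms running C4, N8, N3, C2, C6, and those two formal charges are gone. The new bonds are C4-C6 and N3-C2. C4-N8 drops to a single bond, and so does C6-C2; no pair of bonded atoms is parted. The changed group is attached directly to C2 on both sides. On the left-hand side C2 is an alkene carbon, and on the right-hand side it is a ring carbon bonded to N3, so in each member the group stands on an atom whose bonds change.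

The same structures, those optimised at B3LYP-D3(BJ)/def2-SVP, are used at both levels; for both members the reaction energy is taken between the separate, relaxed molecules of the two sides, right-hand side less left-hand side; neither the kind of energy nor the medium changes: each number is an electronic reaction energy in the gas phase; reaction energies are ranked with their signs, the more negative being the lower, and not ranked at 1.0 kcal/mol or less apart. The reaction energies at B3LYP/def2-SVP are -26.6 kcal/mol (the methyl member) and -22.4 kcal/mol (the nitro member); the methyl member's reaction energy is the lower of the two, by 4.2 kcal/mol. At B3LYP-D3(BJ)/def2-SVP, -35.2 kcal/mol is computed as the reaction energy of the methyl member, -31.2 kcal/mol as that of the nitro member, so that the methyl member lies 4.0 kcal/mol lower. The nitro member's reaction energy less the methyl member's equals the energy of an exchange on paper, in which the nitro member's reaction runs forwards and the methyl member's backwards. On going from B3LYP/def2-SVP to B3LYP-D3(BJ)/def2-SVP the reaction energy of the methyl member shifts by -8.6 kcal/mol, the one of the nitro member by -8.8 kcal/mol; that takes the difference from +4.2 kcal/mol to +4.0 kcal/mol: a change of 0.2 kcal/mol. For 132 pairs from 150 reactions of the class, this change of level shifts a reaction energy by 6.6 kcal/mol and the difference within a pair by 0.5 kcal/mol, median sizes; in eight pairs out of ten the difference changes by at most 1.1 kcal/mol; of 91 pairs with a lower member at B3LYP/def2-SVP, that member is still the lower at B3LYP-D3(BJ)/def2-SVP in 80, the other one in none, and the call is too close in 11; this pair is part of that count. If a further pair from the class is to be judged, no correction is applied: the difference at B3LYP/def2-SVP is taken over at B3LYP-D3(BJ)/def2-SVP, and eight times out of ten that misses by 1.1 kcal/mol or less; in 80 of the 91 ranked pairs the lower member stays the same; for a single reaction energy the median shift is 6.6 kcal/mol, two times the difference's 0.5 kcal/mol or more; agreement between the two settings is counted; the accuracy of either level is a separate matter. The rule, applied to this pair, misses by 0.2 kcal/mol, within the 1.1 kcal/mol allowed; and the methyl member keeps the lower reaction energy from B3LYP/def2-SVP to B3LYP-D3(BJ)/def2-SVP.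

How often such an estimate holds was counted on some computed cases of the class; for further cases it may hold less often.

The reaction energies are better taken from ωB97M-V/def2-TZVP, which on the same geometries gives -42.9 kcal/mol for the methyl member and -38.7 kcal/mol for the nitro member.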